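Question: how does the open chain `N/N=N/C=C\O` close to the ring `NN1N=CC1O`, where along the path does the transition state lie, and how high is the barrier?

Read the groups off the drawn structures. In the labelled reaction `N/[N:2]=[N:6]/[CH:8]=[CH:7]\O>>N[N:2]1[N:6]=[CH:8][CH:7]1O` the four reacting atoms run N2, N6, C8, C7 along the chain. N2 carries an amino group, and C7 carries a hydroxyl group. N6 and C8 sit between them and bear no further group apart from the hydrogen on C8. The chain is drawn with a double bond between N2 and N6 and another between C8 and C7, joined through the single bond C8-N6. In the product the two ends of the chain are tied to each other, so a four-membered ring results. C7-N2 forms as the only new bond, and no bond breaks. N2-N6 drops to a single bond, C7-C8 drops to a single bond, and C8-N6 rises to a double bond.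

What would one expect from the structures alone? The forecaster reasoned that this is a four-electron electrocyclic closure of a diene-like chain. It reasoned that the shift of the double bonds is coupled to the making of the one new bond, so the path should run in one stage through one transition state. The forecaster thought that the small ring would lie above the open chain in energy, that the conjugation of the chain would be lost, and that the chain ends would have to twist out of conjugation. The forecaster argued that the amino and hydroxyl groups would not ease the closure. The transition state was therefore expected to look like the product and to come late, and the barrier was expected toward the upper end of what the forecaster thought typical for such closures.

Now the path itself, followed from the reactant end. Two conventions are needed: unless something else is named, an energy here is an electronic energy at B3LYP-D3(BJ)/def2-SVP in the gas phase, and a barrier is counted from the minimum at the reactant end of the path; and the bond orders are of Wiberg's kind, in the IAO basis and the charges are IAO charges. The distance to watch is the one between the chain ends. At the start of the stretch, 5% into the stretch of the path in which the bonds change, the electronic energy at B3LYP-D3(BJ)/def2-SVP in the gas phase stands at 34.9 kcal/mol above the minimum at the reactant end of the path; C7-N2 is 2.39 Å long (bond order 0.14). The next thing to look for is the top of the profile. In the calculation, the transition state comes at 53% of the stretch of the path in which the bonds change. Its location on the path: the blind forecast that the transition state would be late does not hold: judged by how far the bond changes have come, the transition state is central. The top of the profile corresponds to a barrier in electronic energy above the minimum at the reactant end of the path at B3LYP-D3(BJ)/def2-SVP in the gas phase that comes to 49.6 kcal/mol, and a single-point energy on the same geometry gives a barrier in electronic energy above the minimum at the reactant end of the path at ωB97M-V/def2-TZVP//B3LYP-D3(BJ)/def2-SVP in the gas phase that comes to 47.2 kcal/mol. As for the height, the blind forecast of 38.0 kcal/mol for the barrier in electronic energy above the minimum at the reactant end of the path at B3LYP-D3(BJ)/def2-SVP in the gas phase came out 11.6 kcal/mol too low. Beyond the top, look at the new bond again near the product end, where 96% into the stretch of the path in which the bonds change, the electronic energy at B3LYP-D3(BJ)/def2-SVP in the gas phase stands at 36.2 kcal/mol above the minimum at the reactant end of the path; C7-N2 is 1.66 Å long (bond order 0.84). The blind forecast that the path would run in one stage holds: the path has a single stage.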